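`CC/[CH:4]=[CH:5]/[CH:6]=[CH:2]/CCC[CH:8]=[CH2:1]`

Take the drawing and read off what sits on the reacting atoms. C4 carries an ethyl group. C2 carries a chain of three methylene groups, and that chain ends at C8. C1 is a bare methylene end, double-bonded to C8. You therefore have two conjugated double bonds, C4 to C5 and C6 to C2, and one further double bond at the end of the chain.

Here is the step as drawn: `CC/[CH:4]=[CH:5]/[CH:6]=[CH:2]/CCC[CH:8]=[CH2:1]>>CC[C@H:4]1[CH2:1][C@@H:8]2CCC[C@H:2]2[CH:6]=[CH:5]1`.

As drawn, from left to right, this step is an intramolecular Diels-Alder reaction.

Two bonds form, C2-C8 and C4-C1. C6-C5 rises to a double bond, while C2-C6, C5-C4 and C8-C1 each drop to a single bond. The product holds a five-membered ring fused to a six-membered ring.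

What would you expect from the structures alone? The forecaster reasoned that both bonds would form through a single transition state, with no intermediate on the way. It reasoned that the short chain would hold C2 near C8, so C2-C8 should change before C4-C1. The forecaster thought the ethyl group on C4 would resist the bond to C1, so C4-C1 should lag. The forecaster assumed that no strong electronic bias would be at work, and that the chain would lower the barrier somewhat. It reasoned that the new bonds would still be long at the transition state, so the transition state should be central.

Now you can walk the path in the calculation. The level is B3LYP-D3(BJ)/def2-SVP in the gas phase, the energies are given in electronic energy and a barrier is counted from the minimum at the reactant end of the path, unless something else is named. By bond order is meant the Wiberg bond order in the IAO basis.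

Keep your eye on C2-C8 and C4-C1. 2% into the stretch of the path in which the bonds change, the electronic energy at B3LYP-D3(BJ)/def2-SVP in the gas phase stands at 9.8 kcal/mol above the minimum at the reactant end of the path; C2-C8 is 2.67 Å long (bond order 0.05), C4-C1 is 2.73 Å long (0.06).

Where does the transition state lie? The transition state lies at 50% of the stretch of the path in which the bonds change.

How high is that saddle point? The calculation gives a barrier of 24.7 kcal/mol at ωB97M-V/def2-TZVP//B3LYP-D3(BJ)/def2-SVP in the gas phase, in electronic energy, above the minimum at the reactant end of the path. Beside it stands a barrier of 20.3 kcal/mol at B3LYP-D3(BJ)/def2-SVP in the gas phase, in electronic energy, above the minimum at the reactant end of the path. The blind forecast of 26.0 kcal/mol for the barrier in electronic energy above the minimum at the reactant end of the path at B3LYP-D3(BJ)/def2-SVP in the gas phase lies 5.7 kcal/mol over the calculated value.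

Do C2-C8 and C4-C1 change together or one after the other? The blind forecast that C2-C8 would change before C4-C1 along the path does not hold: along the path C4-C1 and C2-C8 change together. C2-C8 has made half of its change by 58% of the stretch of the path in which the bonds change, and C4-C1 has made half of its change by 57% of that stretch.

And how far have the two forming bonds come at the saddle point? The blind forecast that the transition state would be central does not hold: at the transition state the two forming bonds stand, on average, at 37% of their change in bond order; under 40% counts as early and over 60% as late, so it is early; the per cent of the stretch measures something else, the place on the way.

The blind forecast that the path would run in one stage holds: the path runs in one stage.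

Stay with C2-C8 and C4-C1 on the other side of the saddle point. 74% into the stretch of the path in which the bonds change, the electronic energy at B3LYP-D3(BJ)/def2-SVP in the gas phase stands at 9.6 kcal/mol above the minimum at the reactant end of the path; C2-C8 is 1.93 Å long (bond order 0.72), C4-C1 is 2.00 Å long (0.75).

At 74% of that stretch the path is not yet at its end: the energy there lies 38.9 kcal/mol above the minimum at the product end of the path. The step as a whole carries a -29.3 kcal/mol reaction energy at B3LYP-D3(BJ)/def2-SVP in the gas phase, in electronic energy, between the minima at the two ends of the path.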